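What changes in this ring closure when the 2-chlorophenyl group on the aldehyde carbon is replaced by a difluoromethyl group?

Let us start with the two drawings, because they already tell us a good deal. The 2-chlorophenyl member is `F[C:5]([CH:6]=[CH2:3])=[CH2:4].Clc1ccccc1[CH:9]=[O:7]>>F[C:5]1=[CH:6][CH2:3][C@@H:9](c2ccccc2Cl)[O:7][CH2:4]1`, and the difluoromethyl member is `F[C:5]([CH:6]=[CH2:3])=[CH2:4].FC(F)[CH:9]=[O:7]>>FC(F)[C@H:9]1[CH2:3][CH:6]=[C:5](F)[CH2:4][O:7]1`. Both use the same diene, `F[C:5]([CH:6]=[CH2:3])=[CH2:4]`. Its two ends are C3 and C4, and its fluorine sits on C5, an inner carbon next to C4. The aldehyde brings in C9 and O7. Two bonds form, C3-C9 and C4-O7, and they close a ring of six atoms. C9-O7 drops to a single bond. C3-C6 drops to a single bond. C5-C4 drops to a single bond. C6-C5 rises to a double bond.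

The one change sits on C9, an atom that gains a bond, and O7 is its neighbour. In one member C9 carries a benzene ring with chlorine on the carbon beside the point of attachment. In the other it carries one carbon bearing two fluorines and a hydrogen.

So what should we ask? How high is each barrier? What do the two new bonds look like at each transition state? Where does each reaction end?

Begin with the energies: unless something else is named, an energy here is an electronic energy at ωB97M-V/def2-TZVP on geometries from B3LYP-D3(BJ)/def2-SVP in the gas phase and a barrier is counted from the separated molecules. In the calculation, from the 2-chlorophenyl member to the difluoromethyl member the barrier in electronic energy above the separated molecules at ωB97M-V/def2-TZVP//B3LYP-D3(BJ)/def2-SVP in the gas phase goes down by 5.5 kcal/mol, from 28.8 kcal/mol to 23.3 kcal/mol.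

Now look at the transition states. In each one the reacting atoms form a ring of six atoms, with exo geometry. As for its place on the path, the transition state is central in both members.

The changed group stands on C9, so take C3-C9 up now. Comparing the optimised structures, C3-C9 at the transition state of the difluoromethyl member, 2.06 Å, is shorter than that bond at the transition state of the 2-chlorophenyl member, 2.12 Å. To follow the progress of each bond we need a scale, and the bond orders are of Wiberg's kind, in the IAO basis, at B3LYP-D3(BJ)/def2-SVP. On that scale, the share of its change in bond order that C3-C9 has made at the transition state of the 2-chlorophenyl member, 45%, and that at the transition state of the difluoromethyl member, 46%, are about the same.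

Then move to O7, the neighbour of C9, and its new bond to C4. Here the structures show that C4-O7 at the transition state of the 2-chlorophenyl member, 1.94 Å, is shorter than that bond at the transition state of the difluoromethyl member, 2.07 Å. For this bond's progress, the share of its change in bond order that C4-O7 has made at the transition state of the 2-chlorophenyl member, 44%, is larger than that at the transition state of the difluoromethyl member, 35%. Within the aryl case, at the transition state of the 2-chlorophenyl member, C3-C9 and C4-O7 are about equally far along.

Where does each reaction end? Between the two sides of the reaction, the reaction energy in electronic energy between the separate, relaxed molecules of the two sides at ωB97M-V/def2-TZVP//B3LYP-D3(BJ)/def2-SVP in the gas phase for the difluoromethyl member, -32.2 kcal/mol, is lower than that for the 2-chlorophenyl member, -25.1 kcal/mol.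

Each member also has a barrier from the method used for its geometry, and the barrier in electronic energy above the separated molecules at B3LYP-D3(BJ)/def2-SVP in the gas phase for the difluoromethyl member, 16.3 kcal/mol, is lower than that for the 2-chlorophenyl member, 23.0 kcal/mol.

How does the barrier sit beside the C4-O7 distance at the transition state?

In this pair the lower barrier in electronic energy above the separated molecules at ωB97M-V/def2-TZVP//B3LYP-D3(BJ)/def2-SVP in the gas phase goes with the longer C4-O7 distance at the transition state.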